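Which groups sit at the ring carbons of `CN(C)C(=O)C1C=CCC=C1`? There is a single substituent, a dimethylamide group, joined through its carbonyl carbon to one ring carbon, and that ring carbon also holds a hydrogen. Every other ring position bears hydrogen alone. With labels on the reacting atoms, the step is drawn as `CN(C)C(=O)[C@@H:9]1[CH:2]=[CH:7][CH2:8][CH:5]=[CH:6]1>>CN(C)C(=O)[c:9]1[cH:2][cH:7][cH:8][cH:5][cH:6]1.[H][H]`. The step drawn here, read from left to right, is a loss of dihydrogen from a cyclohexa-1,4-diene to an arene.

Where do the labels fall on this ring? The dimethylamide group and H9 both stand on C9. C8 is a methylene carbon: it carries H8 and a second hydrogen, and that second hydrogen is still there in the product. C9 and C8 are the two saturated ring carbons. The two routes round the ring from one to the other pass through C2 and C7 on one side and through C6 and C5 on the other, and each of these four carbons bears one hydrogen. The carbonyl carbon of the amide is bonded directly to C9, and the amide nitrogen, with its two methyl groups, stands one atom beyond it. No bond of the amide group changes in the drawing.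

Which bonds break and which form? Two bonds break, H9-C9 and C8-H8, and one forms, H9-H8. The two hydrogens leave the ring as the molecule `[H][H]`, and no other atom takes up either of them.

What becomes of the ring? It remains a six-membered ring and ends as the arene `CN(C)C(=O)[c:9]1[cH:2][cH:7][cH:8][cH:5][cH:6]1`. C9 and C8 each go from four bonded neighbours to three. C9 keeps the dimethylamide group, and C8 keeps its second hydrogen. C9-C2, C9-C6, C7-C8 and C8-C5 are single bonds in the reactant, and each gains double-bond character. C2-C7 and C5-C6, the two double bonds of the reactant, become ring bonds of the arene, drawn alike with the other four.

How far have H9-H8, H9-C9 and C8-H8 come at the saddle point, and where does this step stand among the others of its class? To answer this, a path was followed from the saddle point down to the reactant at one end and to the products at the other.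

At B3LYP-D3(BJ)/def2-SVP in the gas phase: electronic energies, counted from the minimum at the reactant end of the path; a bond's progress is the share made of its change in Wiberg bond order between the path's two ends. The barrier comes to 46.5 kcal/mol, the reaction energy to -6.1 kcal/mol. At the saddle point H9-H8 measures 1.03 Å (bond order 0.42), H9-C9 measures 1.49 Å (bond order 0.45) and C8-H8 measures 1.50 Å (bond order 0.46). The 45 steps of its class, computed alike, have a median of 47% for how far the three forming and breaking bonds have come at the saddle point, and eight of ten lie between 46% and 48%; here it is 48% on the mean: this step lies at the upper edge of that span. Halved at the median of their reaction energies, -3.4 kcal/mol, these steps show a median of 46% at the saddle points of the more downhill half and of 48% in the other half: in this class the bonds have come less far at the saddle points of the more downhill steps; this step is of the more downhill half. Its class beside two others computed alike, in the order of their median reaction energies; each gives that median and the median of how far the bonds have come at the saddle points: 233 steps of the kind a 1,3-dipolar cycloaddition of a diazo compound to an alkyne: -44.0 kcal/mol, 27%; 37 steps of the kind a transfer of two hydrogens from formic acid to an imine, drawn as one step: -17.3 kcal/mol, 50%; this step's own class, 45 steps: -3.4 kcal/mol, 47%.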